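On the board we have a tertiary amine: one nitrogen carrying two methyl groups and an isopropyl group. Here is the whole step as drawn, `C[N:8](C)[CH:2](C)[CH3:9]>>C[N+:8](C)=[C-:2]C.[CH4:9]`. The isopropyl carbon gives up a methyl group and its hydrogen, and these two leave joined as methane: C9-H2 forms, C2-H2 breaks, C2-C9 breaks. What stays is drawn with a formal plus on nitrogen and a formal minus on carbon. For the far side of the step, the product end of the path is one complex in which the product molecules lie side by side.

Reactant end of the path, transition state, product end: in that order, the named atoms' IAO charges, at B3LYP-D3(BJ)/def2-SVP, in e: N8 -0.24, -0.11, -0.04; C2 0.02, -0.09, -0.19; H2 0.12, 0.18, 0.15; C9 -0.40, -0.58, -0.54.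

C9 is the methyl carbon that departs from the isopropyl group and ends as the carbon of methane, and on the way to the transition state C9 has become more negative by 0.18 e: the largest such shift among the named atoms. N8 is the amine nitrogen, still holding its two methyl groups and drawn with the formal plus in the product, and on the way to the transition state N8 has become more positive by 0.13 e: the largest such shift among the named atoms. By the transition state the larger part of the shift in charge on the named atoms has taken place.

Again reactant end, transition state, product end of the path: the Wiberg orders (IAO basis, at B3LYP-D3(BJ)/def2-SVP) of the bonds that change: C9-H2 0.00, 0.27, 0.96; C2-H2 0.93, 0.67, 0.01; C2-C9 1.00, 0.48, 0.01; C2-N8 0.99, 1.35, 1.64.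

C2-C9 is the bond between the isopropyl carbon and the leaving methyl group, C9-H2 the new bond of methane, and the three atoms C2, H2 and C9 make up the ring at the saddle point, with N8 standing outside it. In the calculation, at the transition state C2-C9, which breaks, has gone through 52% of its change in bond order, the most among the bonds that form or break, and C9-H2, which forms, through 28%, the least. Two of the changing bonds end at the methyl carbon C9. Added up over the changing bonds that end at one atom, the Wiberg orders at the reactant end of the path, at the transition state and at the product end come to: C9 (C9-H2 and C2-C9): 1.00, 0.75, 0.97, lowest at the transition state.

For this loss of methane from the isopropyl carbon we arrive at a 79.4 kcal/mol barrier in electronic energy above the minimum at the reactant end of the path at ωB97M-V/def2-TZVP//B3LYP-D3(BJ)/def2-SVP in the gas phase.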